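Let us begin at the reacting atoms and draw the whole change on the board: `O=C(C(F)(F)F)[C:6]#[N+:1][S-:3].CC/[CH:4]=[CH:9]/C=O>>CC[C@@H:4]1[S:3][N:1]=[C:6](C(=O)C(F)(F)F)[C@H:9]1C=O`. C6 carries a carbonyl group that bears a trifluoromethyl group, and it is triply bonded to N1. N1 has the formal plus charge, and S3, attached to N1, has the formal minus charge. On the alkene, C4 carries an ethyl group and C9 carries the aldehyde group.

As drawn, from left to right, this step is a 1,3-dipolar cycloaddition of a nitrile sulfide to an alkene.

Two bonds form, C6-C9 and S3-C4. C9-C4 drops to a single bond, and C6-N1 is drawn double in the product. The product holds a five-membered ring with sulfur and nitrogen side by side.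

Now we ask what happens to the energy between these two ends. How high is the saddle point? And when we say "the barrier", which number do we mean: which kind of energy, counted from which starting point?

We fix our convention: the level is ωB97M-V/def2-TZVP//B3LYP-D3(BJ)/def2-SVP in the gas phase and the energies are given in electronic energy, unless something else is named; a barrier is counted from the separated molecules. In the calculation, the step has a barrier of 5.3 kcal/mol in electronic energy above the separated molecules at ωB97M-V/def2-TZVP//B3LYP-D3(BJ)/def2-SVP in the gas phase.

Let us walk from that bare electronic energy through the other kinds, keeping the same zero. Next on the board comes a barrier of 5.7 kcal/mol in electronic energy with zero-point energy above the separated molecules at ωB97M-V/def2-TZVP//B3LYP-D3(BJ)/def2-SVP in the gas phase. Beneath it we write a barrier of 5.6 kcal/mol in enthalpy above the separated molecules at ωB97M-V/def2-TZVP//B3LYP-D3(BJ)/def2-SVP in the gas phase. The free energy enters as a barrier of 18.3 kcal/mol in free energy (harmonic, 1 atm) above the separated molecules at ωB97M-V/def2-TZVP//B3LYP-D3(BJ)/def2-SVP in the gas phase.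

The treatment of low modes after Grimme gives each vibration an entropy between that of a harmonic oscillator and that of a free rotor, the softer the vibration, the closer to the rotor, while zero-point energy and enthalpy stay harmonic. With that treatment, the step has a barrier of 19.6 kcal/mol in free energy (low modes after Grimme, 1 atm) above the separated molecules at ωB97M-V/def2-TZVP//B3LYP-D3(BJ)/def2-SVP in the gas phase.

The standard state is the last thing we change on this list. The harmonic treatment then gives a barrier of 16.4 kcal/mol in free energy (harmonic, 1 M) above the separated molecules at ωB97M-V/def2-TZVP//B3LYP-D3(BJ)/def2-SVP in the gas phase. The low-mode treatment gives a barrier of 17.7 kcal/mol in free energy (low modes after Grimme, 1 M) above the separated molecules at ωB97M-V/def2-TZVP//B3LYP-D3(BJ)/def2-SVP in the gas phase.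

From where do we count? Up to this point, every barrier on the board starts from the separated molecules. The two partners also form a complex, and that complex offers us a second zero. Counted from there, the step has a barrier of 11.8 kcal/mol in electronic energy above the complex of the two partners at ωB97M-V/def2-TZVP//B3LYP-D3(BJ)/def2-SVP in the gas phase. For the free energy with the low-mode treatment, the same zero gives a barrier of 11.8 kcal/mol in free energy (low modes after Grimme, 1 M) above the complex of the two partners at ωB97M-V/def2-TZVP//B3LYP-D3(BJ)/def2-SVP in the gas phase.

Where does the step lead? The step shows a reaction energy of -37.2 kcal/mol in electronic energy between the minima at the two ends of the path at B3LYP-D3(BJ)/def2-SVP in the gas phase. It also shows a reaction energy of -50.0 kcal/mol in electronic energy between the minima at the two ends of the path at ωB97M-V/def2-TZVP//B3LYP-D3(BJ)/def2-SVP in the gas phase.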